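`CC(C)(C)[N+:6](=[CH2:9])[O-:7].CO[C:1]#[CH:5]>>CO[C:1]1=[CH:5][CH2:9][N:6](C(C)(C)C)[O:7]1`

`CC(C)(C)[N+:6](=[CH2:9])[O-:7].C[C:1]#[CH:5]>>CC(C)(C)[N:6]1[CH2:9][CH:5]=[C:1](C)[O:7]1`

One class holds both reactions shown: taken from left to right as drawn, either one is a 1,3-dipolar cycloaddition of a nitrone to an alkyne.

Both reactions have one and the same nitrone on the left-hand side: the methylene carbon C9 is double-bonded to N6, N6 carries a tert-butyl group and O7, and formal charges stand on N6 (positive) and O7 (negative). Its partner in both is a terminal alkyne, in which C5 bears hydrogen and is joined to C1 by a triple bond. On the right-hand side of each reaction stands one neutral molecule with a ring of five atoms, running O7, N6, C9, C5, C1 and back to O7. Two bonds form, C9-C5 and O7-C1. C9-N6 drops to a single bond, C5-C1 is triple on the left-hand side and double on the right-hand side, and the formal charges on N6 and O7 are gone. The one group that is changed sits directly on C1, an atom whose bonds change, on both sides of the reaction: the methoxy member has a methoxy group there, bound through its oxygen, and the methyl member has a methyl group. On the left-hand side C1 is the alkyne carbon without hydrogen; on the right-hand side it is the ring carbon bound to O7 and C5.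

The reaction energies compared are electronic ones, for the gas phase; the structures of reactants and products were optimised once, at B3LYP-D3(BJ)/def2-SVP, and both levels use them; lower means further towards the negative; at 1.0 kcal/mol or less apart, two reaction energies are too close to call; one definition serves both members: right-hand side less left-hand side, taken between the separate, relaxed molecules of the two sides.

The methoxy member's reaction energy at B3LYP-D3(BJ)/def2-SVP amounts to -57.7 kcal/mol, the methyl member's to -49.6 kcal/mol; the difference comes to 8.1 kcal/mol, and the lower value belongs to the methoxy member.

At ωB97M-V/def2-TZVP, -59.2 kcal/mol is computed as the reaction energy of the methoxy member, -50.6 kcal/mol as that of the methyl member; the methoxy member's reaction energy is the lower of the two, by 8.6 kcal/mol.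

The methyl member's reaction energy less the methoxy member's equals the energy of an exchange on paper, in which the methyl member's reaction runs forwards and the methoxy member's backwards.

From B3LYP-D3(BJ)/def2-SVP to ωB97M-V/def2-TZVP, -1.5 kcal/mol is the shift of the methoxy member's reaction energy and -1.0 kcal/mol that of the methyl member's; that takes the difference from +8.1 kcal/mol to +8.6 kcal/mol: a change of 0.5 kcal/mol.

For 293 pairs from 297 reactions of the class, by size, reaction energies shift by 0.9 kcal/mol in the median and differences change by 0.7 kcal/mol; eight in ten differences change by no more than 1.9 kcal/mol; a lower member is named at B3LYP-D3(BJ)/def2-SVP in 188 pairs; at ωB97M-V/def2-TZVP that member stays lower in 174, gives way in none, and the call is too close in 14; this pair is part of that count.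

If a further pair from the class is to be judged, take the difference as it stands at B3LYP-D3(BJ)/def2-SVP and use that value at ωB97M-V/def2-TZVP: eight pairs out of ten stay within 1.9 kcal/mol; the lower member stays the lower in 174 of 188 pairs that can be ranked; one reaction energy alone shifts by 0.9 kcal/mol in the median, more than the 0.7 kcal/mol of a difference but short of double; what is measured is the change of level, not the error of either level.

For this pair the rule is off by 0.5 kcal/mol, a miss within the 1.9 kcal/mol that covers eight pairs in ten; the ranking is the same both times: the methoxy member lies lower at B3LYP-D3(BJ)/def2-SVP and at ωB97M-V/def2-TZVP.

How often such an estimate holds was counted on some computed cases of the class; for further cases it may hold less often.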